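The fused ring frame of the ketone, its methyl-bearing carbon and its phenoxymethyl group stay the same on both sides of this step, and the pincer stays on the metal. Here is the step: `C[C@@H]1CCn2nc(COc3ccccc3)cc2[C:4]1=[O:3].[MnH:5]<-1<-2(<-[NH:6](CC[P:8]2(C)C)CC[P:7]1(C)C)(<-[C-]#[O+])<-[C-]#[O+]>>C[C@@H]1CCn2nc(COc3ccccc3)cc2[C@@H:4]1[O-:3].[Mn+:5]<-1<-2(<-[P:8](C)(C)CC[NH:6]1CC[P:7]2(C)C)(<-[C-]#[O+])<-[C-]#[O+]`. The step is a hydride transfer from manganese to a carbonyl carbon, which gives an ion pair. As drawn, C4-H5 forms while Mn5-H5 breaks. Both geometries and energies come from a neural network potential, OrbMol v2. Read the metal first. At the start Mn5 bears two carbon monoxide ligands and an amine pincer with two dimethylphosphino arms. The hydride H5 sits on Mn5, and the amine nitrogen N6 of the pincer carries H6. The acceptor is a ketone whose carbon C4 lies in a ring fused to an aromatic ring with nitrogens, and the methyl-bearing carbon neighbours C4. At the start the two drawn molecules make up one complex. That is all a reader needs from the drawing before the forecast.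

The forecaster had the structures, the type of step, the method and a remark on the start, and no number. The forecaster judged that the carbonyl ligands pull electron density from the metal while the electron-rich phosphino arms and the amine donor push it back, which left H5 a fairly good hydride donor. It reasoned that the small methyl groups on phosphorus leave the ketone an open approach. It rated the ketone a moderate acceptor, as the electron-rich aromatic ring in conjugation with it dulls C4, the neighbouring methyl-bearing carbon adds mild hindrance, and reduction gives that conjugation up. It expected H6 to form a hydrogen bond to O3 as negative charge builds there, keeping the alkoxide by the cationic metal fragment. It reasoned that separating charge stays costly in the gas phase and leaves the metal with an open site, and it expected an uphill step in which the tight ion pair limits the penalty. It concluded that the saddle point would come somewhat late, not far above the ion pair, with the forming bond still well longer than a finished one.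

Now for the calculation, with the energies first and the distances after them. OrbMol v2 imitates ωB97M-V/def2-TZVPD, and a small network taught at this level on like steps corrected the electronic energies. The complex was taken as a singlet at all three points. Counting starts at the starting minimum, with gas-phase electronic energy. The step carries a 9.1 kcal/mol barrier. The start is one located arrangement of the partners, in one conformer, which need not be the lowest. The guess for the barrier, 14.0 kcal/mol, ended up 4.9 kcal/mol too high. The end lies 5.0 kcal/mol above the start. For end minus start the guess was 7.0 kcal/mol, 2.0 kcal/mol too high. Electronic energies contain no zero-point energy, and a hydrogen moves in this step.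

The hydrogen H5 is the mover to follow. C4-H5 is 1.62 Å at the top, and the guess for C4-H5 at the transition state, 1.55 Å, turned out 0.07 Å too short. Mn5-H5 reads 1.74 Å at the top, and the guess for Mn5-H5 at the transition state, 1.76 Å, turned out 0.02 Å too long. The drawing leaves it out, but at the end H5 is still held by Mn5 as well. Turn next to the ketone oxygen and the amine beside it. O3···H6 is 1.71 Å at the top, and at the top N6-H6 comes to 1.03 Å. At the top O3-C4 measures 1.25 Å. H6 stays on N6, and at the end it holds O3 in an ion pair, and its own move was not followed. The pincer contacts complete the picture at the metal. Mn5-N6 is 2.13 Å at the top. Mn5-P8 is 2.26 Å at the top, and Mn5-P7 is 2.25 Å at the top. No bond lengths are given for the start and the end, as too few were checked.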